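The bonds to be made and broken are read from the drawn reaction, `FC=[C:1]=[O:2].CC(C)[C:9](C)=[C:4]=O>>CC(C)[C@@:9]1(C)/[C:1](=C/F)[O:2][C:4]1=O`. C9-C1 forms between the central carbon of the fluorine-bearing ketene and the substituted end of the second ketene. C4-O2 forms between the central carbon of the second ketene and the oxygen of the first. C9-C4 drops to a single bond. C1-O2 drops to a single bond. Each ketene thus gives up one double bond. C1 keeps its double bond to the carbon that bears the fluorine, and that double bond stands outside the ring of the product. C4 keeps its double bond to the second oxygen, which becomes a carbonyl group. C9 carries a methyl group and an isopropyl group and becomes a stereocentre. The product holds a four-membered ring. Its members, in order around the ring, are C9, C1, O2 and C4. As drawn, from left to right, this step is a [2+2] cycloaddition of two ketenes to a 4-alkylidene beta-lactone (the diketene type).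

The saddle point of this step and the minima on both sides were optimised at B3LYP-D3(BJ)/def2-SVP, and every other level named here is a single point on those geometries. How high does the barrier come out at each level, and by how much does each value differ from that of the geometry's own level? What does the dispersion term contribute for this saddle point? The level is B3LYP-D3(BJ)/def2-SVP in the gas phase and the energies are given in electronic energy, unless something else is named; a barrier is counted from the separated molecules.

The opening question concerns the dispersion term within the geometry's own level. At B3LYP-D3(BJ)/def2-SVP, in electronic energy, the D3(BJ) dispersion term lowers the barrier, counted from the separated molecules, by 7.1 kcal/mol. The next single point changes the basis set alone. Set against B3LYP-D3(BJ)/def2-SVP, B3LYP-D3(BJ)/def2-TZVP//B3LYP-D3(BJ)/def2-SVP raises the barrier, counted from the separated molecules, by 2.0 kcal/mol, both in electronic energy in the gas phase. Another single point changes both functional and basis set. Set against B3LYP-D3(BJ)/def2-SVP, M06-2X/6-31G(d)//B3LYP-D3(BJ)/def2-SVP moves the barrier, counted from the separated molecules, by 0.2 kcal/mol, which counts as about the same, both in electronic energy in the gas phase. A further single point returns to the original basis set with a different functional. Set against B3LYP-D3(BJ)/def2-SVP, PBE0-D3(BJ)/def2-SVP//B3LYP-D3(BJ)/def2-SVP lowers the barrier, counted from the separated molecules, by 3.7 kcal/mol, both in electronic energy in the gas phase. The closing single point likewise keeps that basis set and changes the functional. Set against B3LYP-D3(BJ)/def2-SVP, ωB97X-D/def2-SVP//B3LYP-D3(BJ)/def2-SVP moves the barrier, counted from the separated molecules, by 1.0 kcal/mol, which counts as about the same, both in electronic energy in the gas phase.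

With the shifts in place, the barriers themselves are next. On the geometries optimised at B3LYP-D3(BJ)/def2-SVP, the saddle point's and those of the minima on both sides, the barrier in electronic energy above the separated molecules in the gas phase comes to 6.0 kcal/mol at B3LYP-D3(BJ)/def2-SVP, 13.1 kcal/mol at B3LYP/def2-SVP, 8.0 kcal/mol at B3LYP-D3(BJ)/def2-TZVP, 6.2 kcal/mol at M06-2X/6-31G(d), 2.3 kcal/mol at PBE0-D3(BJ)/def2-SVP and 7.0 kcal/mol at ωB97X-D/def2-SVP.

The remaining quantity is the energy of the whole step, from the two separate ketenes to the ring. The calculation gives a reaction energy of -43.1 kcal/mol in electronic energy between the separate, relaxed molecules of the two sides at B3LYP-D3(BJ)/def2-SVP in the gas phase. Single points then yield a reaction energy of -37.3 kcal/mol in electronic energy between the separate, relaxed molecules of the two sides at B3LYP/def2-SVP//B3LYP-D3(BJ)/def2-SVP in the gas phase and a reaction energy of -36.7 kcal/mol in electronic energy between the separate, relaxed molecules of the two sides at B3LYP-D3(BJ)/def2-TZVP//B3LYP-D3(BJ)/def2-SVP in the gas phase. A further single point yields a reaction energy of -48.6 kcal/mol in electronic energy between the separate, relaxed molecules of the two sides at M06-2X/6-31G(d)//B3LYP-D3(BJ)/def2-SVP in the gas phase. The closing two single points yield a reaction energy of -51.3 kcal/mol in electronic energy between the separate, relaxed molecules of the two sides at PBE0-D3(BJ)/def2-SVP//B3LYP-D3(BJ)/def2-SVP in the gas phase and a reaction energy of -49.2 kcal/mol in electronic energy between the separate, relaxed molecules of the two sides at ωB97X-D/def2-SVP//B3LYP-D3(BJ)/def2-SVP in the gas phase. Outside that comparison, for steps of this kind the more reliable ωB97M-V/def2-TZVP puts the reaction energy about 7 kcal/mol lower than B3LYP-D3(BJ)/def2-TZVP does, which would make it about -44 kcal/mol for this step. ωB97M-V/def2-TZVP also gives this step a barrier of 6.9 kcal/mol, though there it is not clearly the better level.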